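Notes to self on this pair. The two reactants are `C=C/[CH:4]=[CH:3]\[CH:1]=[CH:6]/[CH2:2]C(F)(F)F` and `C=C/[CH:4]=[CH:3]\[CH:1]=[CH:6]/[CH2:2]CO`. The chain is the same in both, and the one change sits on C2, the carbon that holds H2: a trifluoromethyl group in one member, a hydroxymethyl group in the other. The varied group therefore stands directly on an atom that gives up a bond. At the other end of the reacting stretch, C4 bears the vinyl group in both members.

Reading the bonds off the drawings: H2-C2 breaks and H2-C4 forms. C2-C6 rises to a double bond, C1-C3 rises to a double bond, C6-C1 drops to a single bond and C3-C4 drops to a single bond.

The forecaster reasoned that the trifluoromethyl group would pull electron density out of C2 and tighten H2-C2 in the reactant. It reasoned that the same pull would weaken the overlap with C4 that the shift relies on. The forecaster argued that the hydroxymethyl group would donate mildly toward C2 and ease the loosening of H2-C2. The forecaster expected the hydroxymethyl member to have the lower barrier and guessed a size for the gap.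

Barriers are counted from the reactant at its lowest located minimum; unless something else is named they are given in electronic energy, in the gas phase, at ωB97M-V/def2-TZVP//B3LYP-D3(BJ)/def2-SVP. The blind forecast that the hydroxymethyl member would have the lower barrier does not hold: the barrier in electronic energy above the reactant at its lowest located minimum at ωB97M-V/def2-TZVP//B3LYP-D3(BJ)/def2-SVP in the gas phase for the hydroxymethyl member, 44.8 kcal/mol, is higher than that for the trifluoromethyl member, 42.6 kcal/mol. On the size of the gap, the blind forecast of 1.5 kcal/mol for the gap by which the hydroxymethyl member would lie below the other, both barriers taken in electronic energy above the reactant at its lowest located minimum at ωB97M-V/def2-TZVP//B3LYP-D3(BJ)/def2-SVP in the gas phase, came out 3.7 kcal/mol too large. Side by side, the barrier in electronic energy above the reactant at its lowest located minimum at ωB97M-V/def2-TZVP//B3LYP-D3(BJ)/def2-SVP in the gas phase of the hydroxymethyl member lies 2.2 kcal/mol above that of the trifluoromethyl member.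

Now each transition state. The group stands on C2. The bond to ask about is H2-C2, with its partner H2-C4 beside it. By bond order is meant the Wiberg bond order in the IAO basis, at B3LYP-D3(BJ)/def2-SVP. For the trifluoromethyl member, the optimised structure has H2-C4 at the transition state of the trifluoromethyl member, 1.45 Å, and H2-C2, 1.44 Å, are about the same. In terms of progress, H2-C2 and H2-C4 are about equally far along at the transition state of the trifluoromethyl member. Turning to the hydroxymethyl member, H2-C4 at the transition state of the hydroxymethyl member, 1.47 Å, is longer than H2-C2, 1.43 Å.

Across the pair, the two members are about the same in the H2-C4 distance, the H2-C2 distance, the mean share of their change in bond order that the two forming and breaking bonds have made and the synchronicity, all at the transition state. As for the place on the path, the transition state is central in both members. At the product end of the step, the reaction energy in electronic energy between the separate, relaxed molecules of the two sides at ωB97M-V/def2-TZVP//B3LYP-D3(BJ)/def2-SVP in the gas phase for the trifluoromethyl member, 5.5 kcal/mol, is higher than that for the hydroxymethyl member, 4.4 kcal/mol. Finally, for the same two members, the barrier in electronic energy above the reactant at its lowest located minimum at B3LYP-D3(BJ)/def2-SVP in the gas phase for the trifluoromethyl member, 40.3 kcal/mol, is lower than that for the hydroxymethyl member, 43.0 kcal/mol.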